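`C[C:1]#[N+:9][S-:6].CC[C:4]#[C:7]C(=O)OC`

Bonds to make: C1-C7 and S6-C4, in `C[C:1]#[N+:9][S-:6].CC[C:4]#[C:7]C(=O)OC>>CC[c:4]1[s:6][n:9][c:1](C)[c:7]1C(=O)OC`. Bonds to break outright: none. C1-N9 and C7-C4 both stay, but each starts as a triple bond and ends as a bond inside a ring.

Left side, atom by atom. One reactant is a nitrile sulfide: a methyl group on C1, a triple bond from C1 to N9, then a single bond from N9 to S6. The formal charges are plus on N9 and minus on S6. The chain C1, N9, S6 has C1 and S6 as its two ends, and those are the atoms that pick up new partners.

The other reactant is an alkyne. C4 carries an ethyl group, C7 carries a methyl ester, and the triple bond runs between them. Its two carbons are different, and the drawn product pairs them with the chain ends in one particular way: C1 goes with C7, and S6 goes with C4. The ester carbon C7 therefore ends up next to the methyl-bearing C1, and the ethyl-bearing C4 ends up next to sulfur.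

Now walk around the product: S6, N9, C1, C7, C4, and back to S6. That makes a five-membered ring. The sulfur-nitrogen bond is there on both sides of the arrow. The plus on N9 and the minus on S6 are gone, and the product is drawn neutral. C1 keeps its methyl group, C4 its ethyl group and C7 its ester group. No hydrogen moves, and every atom of both reactants ends up in the one product.

So the remaining question is how high the barrier to closing this ring is.

Energies are electronic, at B3LYP-D3(BJ)/def2-SVP; the barrier is counted from the complex of the two partners; each number in a solvent rests on single points at the gas-phase geometries and is set against the gas phase; 0.5 kcal/mol or less counts as about the same. The calculation finds a barrier of 14.3 kcal/mol in the gas phase for this step. In acetonitrile the conductor-like model raises the barrier by 0.7 kcal/mol and SMD raises it by 0.8 kcal/mol. In toluene the conductor-like model raises the barrier by 0.3 kcal/mol and SMD raises it by 0.9 kcal/mol: the first counts as about the same as in the gas phase. Between the two solvents in the conductor-like model the barrier differs by 0.4 kcal/mol, which counts as about the same. By charge is meant the IAO charge. The labelled atoms are C1, N9 and S6 of the nitrile sulfide and C4 and C7 of the alkyne: C1-C7 and S6-C4 form at them, while C1-N9 and C7-C4 go from triple bonds to ring bonds. The labelled atoms bear about as much charge, whatever its sign, at the transition state as at the reactant end of the path. In every 100 steps computed alike whose labelled atoms bear about as much charge, signs aside, at the transition state, acetonitrile in the conductor-like model lowers the barrier in 48, raises it in 17 and leaves it about the same in 35: this step belongs to the 17 with the higher barrier; in SMD acetonitrile raises this step's barrier.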